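Which bonds are made and which are changed in the step `CC(=O)[N-:6][N+:5](C)=[CH2:8].c1csc([C:4]#[CH:3])c1>>CC(=O)[N:6]1[N:5](C)[CH2:8][CH:3]=[C:4]1c1cccs1`, and what stands at each reacting atom? As drawn, from left to right, this step is a 1,3-dipolar cycloaddition of an azomethine imine to an alkyne.

C8-C3 and N6-C4 have to be made, and no bond is drawn as breaking: C8-N5 drops to a single bond, and C3-C4 drops to a double bond. The first molecule is the azomethine imine. Its N6 carries the formal negative charge and an acetyl group. Its N5 is bonded to N6, carries the formal positive charge and a methyl group, and is joined by a double bond to C8, a methylene carbon. The second molecule is a terminal alkyne: C3 bears one hydrogen, and C4 is bonded to a carbon of a thiophene ring, the ring carbon next to sulfur. The new bonds therefore join the methylene carbon C8 to the terminal carbon C3, and N6 to C4, the alkyne carbon that bears the thiophene ring. The product is a neutral five-membered ring of N6, N5, C8, C3 and C4.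

As its zero a barrier has the separated molecules; the level is B3LYP-D3(BJ)/def2-SVP throughout, and the kind of energy is electronic; the geometries are those optimised in the gas phase, and a solvent model enters by single-point energies on them. For this step a barrier of 5.5 kcal/mol in the gas phase stands beside one of 7.2 kcal/mol in a conductor-like polarizable continuum model of acetonitrile; that makes a shift of +1.7 kcal/mol. Looking at all 187 counted steps of this class, the barrier shifts by a median of +3.1 kcal/mol, in eight of ten steps by +1.7 kcal/mol to +5.7 kcal/mol; this step is one of the counted; it lies at the lower edge of that span. Should a further step of the class come up, to get the barrier in the conductor-like model of acetonitrile, add 3.1 kcal/mol to the one in the gas phase; the margin on that is 2.6 kcal/mol, the farthest that the span runs from its median; what the margin covers is the shift's spread among the counted steps, not a model's error; with 2.6 kcal/mol of margin on 3.1 kcal/mol, eight cases of ten share the sign of the shift, while its size runs from +1.7 kcal/mol to +5.7 kcal/mol. Carried out on this step, the rule gives 5.5 kcal/mol plus 3.1 kcal/mol, that is 8.6 kcal/mol; computed in the conductor-like model of acetonitrile, the barrier is 7.2 kcal/mol; the two lie 1.4 kcal/mol apart, inside the margin; the barrier in the gas phase, left as it is, lies 1.7 kcal/mol from the value computed in the conductor-like model of acetonitrile.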